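What did the forecaster have to go on? It saw the two reactants, `C=N/C(O)=C/N` and `CC`, the product `CCC(N)/C(O)=N\C`, and the bonds that change. It saw no number of the calculation.

What do the drawings say? With labels the step is `N/[CH:2]=[C:3](\O)[N:7]=[CH2:1].C[CH3:8]>>C[CH2:8][CH:2](N)/[C:3](O)=[N:7]\[CH3:1]`. C2-C8 forms, C1-H8 forms, and C8-H8 breaks. In the reactant C2 bears the amino group and C3 the hydroxyl group. The reacting atoms C8, H8, C1, N7, C3 and C2 make a ring of six.

How high did the forecaster think the barrier would be? The forecaster reasoned that the hydrogen comes from a plain alkane, whose bond to hydrogen it thought strong and helped by no neighbouring group. It thought that C1 would take up a hydrogen only reluctantly. The forecaster argued that bringing both ends of the unsaturated reactant to the ethane bond should cost some of its conjugation. It expected a release of energy overall but a very high barrier all the same.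

Where did it put the hydrogen? The forecaster pictured H8 roughly in the middle between its two carbons. It reasoned that the strong donor bond would resist stretching, so that the breaking bond should be slightly the shorter of the two. The forecaster judged that the release of energy and the intrinsic difficulty would balance, and it expected a central transition state.

What does the saddle point look like? The calculation gives C2-C8 at 2.64 Å and C1-H8 at 1.24 Å and C8-H8 at 1.57 Å at the transition state. On the two bonds to the hydrogen: C8-H8 at the transition state, 1.57 Å, is longer than C1-H8, 1.24 Å.

How far has each bond changed? A word on the measures: bond orders are Wiberg bond orders in the IAO basis and charges are IAO charges, at B3LYP-D3(BJ)/def2-SVP on the data set's geometries. For the carbon-carbon bond, C2-C8 has made 29% of its change in bond order at the transition state. For the two bonds to H8, C1-H8 has made 66% of its change in bond order, and C8-H8 has made 66% of its change in bond order. Over all three, the three forming and breaking bonds have made 54% of their change in bond order on average. The ring atoms beside them show C1-N7 with a bond order of 1.23, C3-N7 with a bond order of 1.50 and C2-C3 with a bond order of 1.29.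

How are the energies counted? In what comes next, energies are given in electronic energy at B3LYP-D3/TZVP in the gas phase, unless something else is named, and a barrier is counted from the separate reactants, each as the data set optimised it on its own. Bond orders and charges are ours, at B3LYP-D3(BJ)/def2-SVP on the geometries of the RGD1 data set; the energies are that set's own, at B3LYP-D3/TZVP; the set assigned the saddle point to this reaction with a trained classifier, and it reports no path followed from it at a DFT level.

How high is the climb? The calculation gives a barrier of 45.9 kcal/mol in electronic energy at B3LYP-D3/TZVP in the gas phase (above the separate reactants, each as the data set optimised it on its own). For the balance of the two sides it gives a reaction energy of -21.3 kcal/mol in electronic energy at B3LYP-D3/TZVP in the gas phase (between the molecules of the two sides, each as the data set optimised it on its own). The way back has a 67.2 kcal/mol reverse barrier in electronic energy at B3LYP-D3/TZVP in the gas phase (above the product as the data set optimised it on its own).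

What became of each item? On the barrier: the blind forecast of 56.0 kcal/mol for the barrier in electronic energy at B3LYP-D3/TZVP in the gas phase (above the separate reactants, each as the data set optimised it on its own) was 10.1 kcal/mol too high. On the forming bond to hydrogen: the blind forecast of 1.42 Å for C1-H8 at the transition state was 0.18 Å too long. On the breaking bond: the forecast of 1.38 Å for C8-H8 was 0.19 Å too short. On the position of the saddle point: the blind forecast that the transition state would be central holds: the saddle point is central.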